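The bonds to account for in `C=CC[N+:9](=[CH2:3])[O-:4].C/[CH:8]=[CH:7]/C=O>>C=CC[N:9]1[CH2:3][C@@H:8](C)[C@H:7](C=O)[O:4]1`: C3-C8 and O4-C7 are new on the product side, and no link between two atoms is cut outright.

The step drawn here, read from left to right, is a 1,3-dipolar cycloaddition of a nitrone to an alkene.

Two molecules stand on the left. The nitrone has a double bond C3-N9, with C3 as a methylene end, a formal plus charge on N9 and a formal minus charge on O4; N9 also carries an allyl group. The alkene partner has its double bond between C8 and C7, drawn trans, with a methyl group on C8 and a formyl group on C7.

One neutral molecule stands on the right: a five-membered ring that runs N9, C3, C8, C7, O4 and back to N9. The new bond C3-C8 joins the methylene end of the nitrone to the alkene carbon with the methyl group. The new bond O4-C7 joins the nitrone oxygen to the alkene carbon with the formyl group. C3-N9 drops to a single bond, and C8-C7 drops to a single bond. The formal charges on N9 and O4 are gone from the drawing. C8 and C7 are drawn as stereocentres in the ring, the methyl group on C8 and the formyl group on C7.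

The level is B3LYP-D3(BJ)/def2-SVP in the gas phase, for geometries and harmonic frequencies too; for both reaction energies the reactant side's energy is taken off the product side's: a difference between the separate, relaxed molecules of the two sides; throughout this class two molecules become one; each species counts as an ideal gas at 1 atm, 298.15 K. The electronic reaction energy of this step, -27.4 kcal/mol, becomes -10.2 kcal/mol in free energy: the correction amounts to +17.2 kcal/mol. +14.2 kcal/mol is the entropy term by itself: two freely moving molecules have become one, which trades translation and rotation for vibration; zero-point energy and thermal enthalpy make up the other +3.0 kcal/mol of the correction. Class aside, over 22,021 computed steps in which two molecules become one, none larger than 28 non-hydrogen atoms, the corrections centre on a median of +18.1 kcal/mol, with four in five between +16.1 kcal/mol and +19.7 kcal/mol; for a similar step of a class not counted here: add 18.1 kcal/mol to its electronic reaction energy; margin 2.0 kcal/mol. The margin is too narrow for some kinds of joining, though, whose correction is only about 15 kcal/mol. Within the class, over 493 counted steps, the correction has its median at +17.5 kcal/mol; +16.6 kcal/mol to +18.5 kcal/mol holds four of five; this step's own correction lies inside that range. On a further step of the class the estimate of the reaction energy in free energy is its electronic reaction energy plus 17.5 kcal/mol, give or take 1.0 kcal/mol, as far as that range reaches from the median; both margins are on the correction between the two kinds of energy, neither on the level's own error. Here the rule by the count of molecules yields -9.3 kcal/mol and the calculation -10.2 kcal/mol: a gap of 0.9 kcal/mol, inside that rule's margin of 2.0 kcal/mol. The class's rule on this step: -27.4 kcal/mol plus 17.5 kcal/mol gives -9.9 kcal/mol, 0.3 kcal/mol from the computed -10.2 kcal/mol, inside the class's margin of 1.0 kcal/mol; on this step the class's rule is the closer of the two.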